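Which bonds between labelled atoms have to be made, and which broken, in `CC(=O)[N-:1]/[N+:5](C)=[N:6]/C.CO/[CH:2]=[CH:9]/C>>CO[C@H:2]1[N:1](C(C)=O)[N:5](C)[N:6](C)[C@@H:9]1C`?

As drawn, from left to right, this step is a 1,3-dipolar cycloaddition of an azimine to an alkene.

N6-C9 and N1-C2 are the two new bonds. N6-N5 drops to a single bond, and C9-C2 drops to a single bond. The drawing separates no pair of bonded atoms.

What are the two molecules on the left? `C/[N:6]=[N+:5](\C)[N-:1]C(C)=O` is the azimine, a chain of three nitrogens. N1 carries the formal negative charge and an acetyl group, N5 carries the formal positive charge and a methyl group, and N6 carries a methyl group. The alkene `C/[CH:9]=[CH:2]/OC` is drawn trans, with a methoxy group on C2 and a methyl group on C9; each of these two carbons also bears one hydrogen.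

What stands on the right? One molecule, `CO[C@@H:2]1[C@@H:9](C)[N:6](C)[N:5](C)[N:1]1C(C)=O`, with a saturated five-membered ring that runs N1, N5, N6, C9, C2 and closes back to N1. It carries no formal charge, and each of its three ring nitrogens is bonded to three atoms. C2 now bears both oxygen and nitrogen, while C9 bears nitrogen and the methyl group. Both ring carbons are drawn as stereocentres.

All energies are electronic energies in the gas phase; each reaction energy is taken between the separate, relaxed molecules of the two sides; both levels are run on one set of geometries, from B3LYP-D3(BJ)/def2-SVP.

The reaction energy of this step is -50.6 kcal/mol at B3LYP-D3(BJ)/def2-SVP, -40.9 kcal/mol at B3LYP-D3(BJ)/def2-TZVP; that is a shift of +9.7 kcal/mol.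

Among the 232 steps counted for this class, the median shift is +10.0 kcal/mol and eight of ten fall between +8.5 kcal/mol and +11.5 kcal/mol; this step is among those counted and lies inside that span.

With a further step of this class in hand, add 10.0 kcal/mol to the value at B3LYP-D3(BJ)/def2-SVP, and the result estimates that step's reaction energy at B3LYP-D3(BJ)/def2-TZVP, usually to within 1.5 kcal/mol, that span's farthest reach from its median; that margin is on the change of level alone.

For this step the rule yields -50.6 kcal/mol plus 10.0 kcal/mol, that is -40.6 kcal/mol; the calculation at B3LYP-D3(BJ)/def2-TZVP has -40.9 kcal/mol, 0.3 kcal/mol away, inside the margin.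

How often such an estimate holds was counted on some computed cases of the class; for further cases it may hold less often.

With the geometries unchanged, a better level, ωB97M-V/def2-TZVP, gives this step a reaction energy of -53.8 kcal/mol.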